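`FC(F)(F)[C:2]#[C:5]C(F)(F)F.C[B:3](C)[Cl:8]`

The bonds to make are C2-B3 and C5-Cl8, and the bond to break is B3-Cl8, in the step `FC(F)(F)[C:2]#[C:5]C(F)(F)F.C[B:3](C)[Cl:8]>>C[B:3](C)/[C:2](C(F)(F)F)=[C:5](/C(F)(F)F)[Cl:8]`. The step drawn here, read from left to right, is a haloboration of an alkyne, boron and the halogen adding to one side over four centres. Partner A is `FC(F)(F)[C:2]#[C:5]C(F)(F)F`, which bears C2 and C5, and partner B is `C[B:3](C)[Cl:8]`, which bears B3 and Cl8.

Read the drawing atom by atom. C2 and C5 are joined by a triple bond on the left and by a double bond on the right, and each of them carries a trifluoromethyl group on both sides of the arrow. B3 carries two methyl groups and the chlorine on the left; on the right the methyl groups are still there and the chlorine is bonded to C5. Nothing else in either molecule changes its connections. Four atoms take part, then: C2, C5, B3 and Cl8. That leaves several open matters for a chemist holding this drawing. Which pair of frontier orbitals lies closer in energy? Which way does charge go? Does boron reach carbon while it still holds its chlorine? Does the chlorine cross over in a separate stage, with an intermediate along the way, or in one sweep? How high is the climb, and where does the step end?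

Start with the orbitals. The gap from the HOMO of partner A to the LUMO of partner B at B3LYP-D3(BJ)/def2-SVP, 8.9 eV, is larger than the gap from the HOMO of partner B to the LUMO of partner A at B3LYP-D3(BJ)/def2-SVP, 6.5 eV. Once the partners are in contact, charge can move between them. Bond orders are Wiberg bond orders in the IAO basis and charges are IAO charges, at B3LYP-D3(BJ)/def2-SVP. Partner A has given up 0.14 e of charge at the transition state, and partner B has taken up 0.14 e of charge at the transition state.

Now the geometry of the saddle point. It shows 1.86 Å for C2-B3 and 2.48 Å for C5-Cl8 and 1.96 Å for B3-Cl8 at the transition state. For comparison, the ends of the path have B3-Cl8 measuring 1.79 Å at the reactant end of the path, C2-B3 measuring 1.59 Å at the product end of the path and C5-Cl8 measuring 1.76 Å.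

How far has each bond come? C2-B3 stands at 47% of its change in bond order at the transition state, B3-Cl8 stands at 36% of its change in bond order, and C5-Cl8 stands at 18% of its change in bond order. Of the two bonds being made, C2-B3 is further along than C5-Cl8 at the transition state, because the bond order of C5-Cl8 at the transition state, 0.19, is smaller than that of C2-B3, 0.44.

What about the chlorine's move from boron to carbon? Along the path B3-Cl8 and C5-Cl8 change together, and the path runs in one stage. Where does that leave the saddle point between reactant and product? On average the three forming and breaking bonds stand at 34% of their change in bond order at the transition state, and the transition state is early.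

Then the climb. Energies are given in electronic energy at ωB97M-V/def2-TZVP//B3LYP-D3(BJ)/def2-SVP in the gas phase and a barrier is counted from the complex of the two partners, unless something else is named. The calculation gives a barrier of 24.9 kcal/mol above the complex of the two partners, in electronic energy at ωB97M-V/def2-TZVP//B3LYP-D3(BJ)/def2-SVP in the gas phase. Does swapping the medium change that? At B3LYP-D3(BJ)/def2-SVP, in electronic energy, the SMD (solvation model based on density) continuum model of acetonitrile in place of the gas phase moves the barrier, counted from the separated molecules, by 0.2 kcal/mol: the two values count as about the same.

Where does the step end? The path closes with a reaction energy of -14.8 kcal/mol between the minima at the two ends of the path, in electronic energy at ωB97M-V/def2-TZVP//B3LYP-D3(BJ)/def2-SVP in the gas phase.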